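Question: for the fragmentation `[H]/N=[CH:7]/[N:5](C)[CH:8]=O>>C[N:5]=[C:7]=N.O=[CH2:8]`, how high is the barrier, how long are the changing bonds at the saddle point, and what does the transition state look like?

The forecaster could see the drawn structures, the list of bonds that change, and the setting of the calculation; it could see no energy, no length and no bond order. The drawings show this. In the reactant `[H]/N=[CH:7]/[N:5](C)[CH:8]=O`, N5 carries a methyl group, the formyl carbon C8 and the amidine carbon C7, and C7 carries H7. On the product side stand `C[N:5]=[C:7]=N` and `O=[CH2:8]`. Between the two drawings C8-H7 forms, C7-H7 breaks and N5-C8 breaks, while N5-C7 rises to a double bond. The reacting atoms H7, C7, N5 and C8 form a ring of four atoms at the transition state.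

The forecaster reasoned that a four-membered ring aligns the transferring hydrogen poorly between its two carbons. It reasoned further that the lone pair on N5 lends the amide bond some double-bond character, so that stretching this bond should be costly. Against this the forecaster thought that the two fragments would be stable molecules. From these points it expected a high barrier. For the geometry the forecaster pictured the hydrogen roughly equidistant from the two carbons, and it expected the new bond to C8 to be stretched accordingly. The forecaster argued that the amide bond must be substantially broken for C8 to accept the hydrogen, and it guessed a length beyond the amide value but short of full cleavage. The forecaster judged that the transition state would be central.

The energies at ωB97X-D3/def2-TZVP are electronic energies with zero-point energy in the gas phase, each side as the set optimised it, the molecules of a side together as one complex: the energies and the saddle point come from the data set of Grambow, Pattanaik and Green, which checked that the motion of the imaginary mode fits the bonds that change and reports no path followed down from the saddle point. Ours, at B3LYP-D3(BJ)/def2-SVP on the set's geometries, are the bond orders (Wiberg, IAO basis), the IAO charges and any energy named at that level.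

The geometry comes before the energies. For comparison, the optimised structures have C8-H7 at 1.11 Å in the products' complex. The saddle point shows C8-H7 at 1.27 Å at the transition state. On this new bond to hydrogen: the forecast of 1.40 Å for C8-H7 came out 0.13 Å too long, which counts as a hit. The bond that H7 gives up is next, and C7-H7 at the transition state, 1.63 Å, is longer than C8-H7, 1.27 Å. The hydrogen thus lies further towards C8 than the roughly equidistant position that the forecaster pictured. The amide bond has N5-C8 at 1.37 Å in the reactant and N5-C8 at 1.63 Å at the transition state. The forecast of 1.75 Å for N5-C8 came out 0.12 Å too long, which counts as a hit.

The bond orders tell how far each bond has changed at the saddle point. C8-H7 has made 65% of its change in bond order, and C7-H7 has made 75% of its change in bond order. For the amide bond, N5-C8 has made 45% of its change in bond order. The three forming and breaking bonds have made 62% of their change in bond order on average. The fourth bond of the ring shows a bond order of 1.43 for N5-C7. As to the look of the saddle point, the blind forecast that the transition state would be central does not hold: the transition state is late.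

Now the energies. The calculation gives a reaction energy of 34.1 kcal/mol. The way back has a 47.7 kcal/mol reverse barrier above the products' complex. The forward climb comes out as a barrier of 81.8 kcal/mol above the reactant. For this height, the blind forecast of 56.0 kcal/mol for the barrier came out 25.8 kcal/mol too low.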